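The question is which bonds are new and which change in the step drawn here, and where this step stands in its class.

One molecule, `C/[N:5]=[N+:1](\C)[N-:3]C(=O)C(F)F`, carries a methyl group on N5, a methyl group on N1 and a difluoroacetyl group on N3, attached through its carbonyl carbon; the other, `FC(F)[C:4]#[CH:2]`, carries a difluoromethyl group on C4 and a hydrogen on C2. Drawn in full, the step is `C/[N:5]=[N+:1](\C)[N-:3]C(=O)C(F)F.FC(F)[C:4]#[CH:2]>>C[N:5]1[N:1](C)[N:3](C(=O)C(F)F)[C:4](C(F)F)=[CH:2]1`.

As drawn, from left to right, this step is a 1,3-dipolar cycloaddition of an azimine to an alkyne.

On the left side, the three nitrogens form a chain, with N5 doubly bonded to N1, a formal positive charge on N1 and a formal negative charge on N3. The alkyne is terminal, and its triple bond is C2-C4. The product, `C[N:5]1[N:1](C)[N:3](C(=O)C(F)F)[C:4](C(F)F)=[CH:2]1`, is a neutral five-membered ring that runs N5, N1, N3, C4, C2 and back to N5.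

Two bonds form: N5-C2 and N3-C4. N5-N1 drops to a single bond. C2-C4 drops to a double bond, the one double bond of the ring. Both formal charges are gone from the product.

At the reacting atoms of the product, N5 is bonded to N1, C2 and a methyl carbon, and N3 to N1, C4 and the carbonyl carbon. C4 is bonded to N3, C2 and the carbon of the difluoromethyl group, and C2 to N5, C4 and its hydrogen. The difluoroacetyl and difluoromethyl groups stand on neighbouring ring atoms, N3 and C4.

Each reaction energy is taken between the separate, relaxed molecules of the two sides; the energies are electronic, in the gas phase; both levels are run on one set of geometries, from B3LYP-D3(BJ)/def2-SVP.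

This step's reaction energy is -62.8 kcal/mol at B3LYP/def2-SVP and -70.8 kcal/mol at B3LYP-D3(BJ)/def2-SVP; that is a shift of -8.0 kcal/mol.

Within the class, over 413 counted steps, the shift has a median of -8.1 kcal/mol, eight of ten from -9.8 kcal/mol to -6.8 kcal/mol; this step is among those counted and lies inside that span.

For a further step in this class, the reaction energy at B3LYP-D3(BJ)/def2-SVP is estimated as the one at B3LYP/def2-SVP less 8.1 kcal/mol, usually to within 1.7 kcal/mol, that span's farthest reach from its median; that margin is on the change of level alone.

Worked on this step, -62.8 kcal/mol less 8.1 kcal/mol makes -70.9 kcal/mol; the value computed at B3LYP-D3(BJ)/def2-SVP is -70.8 kcal/mol, 0.1 kcal/mol away, inside the margin.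

How often such an estimate holds was counted on some computed cases of the class; for further cases it may hold less often.

This step's reaction energy is better taken from ωB97M-V/def2-TZVP, which on the same geometries gives -66.7 kcal/mol.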